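The bonds at issue in `CS[C:9]([O:3][CH2:5][C:7](C)=[CH2:4])=[S:6]>>CS[C:9](=[O:3])[S:6][CH2:4][C:7](C)=[CH2:5]` are S6-C4, which forms, and O3-C5, which breaks, both in the same step. The reactant is a xanthate: C9 carries a methylthio group, a double bond to S6 and a single bond to O3. From O3 the chain runs to the methylene carbon C5 and on to C7, which bears a methyl group and is double-bonded to the methylene end C4. C5 and C4 each carry two hydrogens and no other group. The atoms O3, C5, C7, C4, S6 and C9 form a ring of six atoms at the transition state, and this ring is a boat. In the product, a dithiocarbonate, C9-O3 rises to a double bond and S6-C9 drops to a single bond, leaving C9 with a carbonyl oxygen and two sulfur atoms. C5-C7 rises to a double bond and C7-C4 drops to a single bond, leaving C4 as the methylene carbon on S6 and C5 as the methylene end.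

This reaction's class has a card (the numbers of one class's reactions, counted together), which rests on 40 reactions of our own computing; each is, as drawn, a [3,3] rearrangement of an O-allylic thiono compound to the S-allylic thiolo compound, drawn as one step; without exception they start from an O-allylic S-methyl xanthate, N,N-dimethylthionocarbamate, O-methyl thionocarbonate or thionoester, and bear on the allyl part no group, one group on the middle carbon, or two methyl groups on the carbon that bears oxygen or the far end carbon; the card takes, of each reaction, the path that passes through a boat-shaped saddle point. A barrier counts from the minimum at the reactant end of the path; all energies are electronic, at ωB97M-V/def2-TZVP//B3LYP-D3(BJ)/def2-SVP in the gas phase. The card's median barrier is 31.5 kcal/mol, and eight of ten of its barriers lie between 26.7 kcal/mol and 34.3 kcal/mol. On its own members, one left out at a time, the card's estimate errs by 2.1 kcal/mol on the mean and stays within two kcal/mol for 65% of them. Left out in its turn, this reaction is given 31.5 kcal/mol. This reaction's barrier from the calculation itself is 31.9 kcal/mol. This reaction's barrier falls inside the span of eight of ten of the card's barriers. 0.4 kcal/mol too low: so the estimate came out, a miss smaller than the card's mean error of 2.1 kcal/mol. At the saddle point, in eight of ten of the card's reactions S6-C4 measures between 2.43 Å and 2.67 Å; the card's estimate is 2.58 Å, the calculated length 2.60 Å; in eight of ten of the card's reactions O3-C5 measures between 1.83 Å and 1.94 Å; the card's estimate is 1.90 Å, the calculated length 1.93 Å.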